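`FC(F)(F)[C:6]([CH:7]=[C:3]=[O:4])=[O:2].C1C[C:8](=[O:9])C1>>FC(F)(F)[C:6]1=[CH:7][C:3](=[O:4])[O:9][C:8]2(CCC2)[O:2]1`

`N#CC[C:6](=[O:2])[CH:7]=[C:3]=[O:4].C1C[C:8](=[O:9])C1>>N#CC[C:6]1=[CH:7][C:3](=[O:4])[O:9][C:8]2(CCC2)[O:2]1`

Taken from left to right as drawn, the one reaction is a [4+2] cycloaddition of an alpha-oxoketene with a carbonyl compound to a 1,3-dioxin-4-one and so is the other.

The one change between the two drawings is the group on C6: trifluoromethyl in the trifluoromethyl member, cyanomethyl in the cyanomethyl member. On the left-hand side of each reaction stand two molecules. One is the oxoketene, with the chain C6, C7, C3: C6 carries the ketone oxygen O2, C7 carries a hydrogen, and C3 is the ketene carbon, double-bonded to O4. The other is cyclobutanone, with its carbonyl double bond at C8-O9. On the right-hand side stands a single molecule: a six-membered ring of O2, C6, C7, C3, O9 and C8, with C8 also belonging to the four-membered ring of the ketone. In both reactions the new bonds are O2-C8 and C3-O9. O2-C6 drops to a single bond, as do C7-C3 and C8-O9, and C6-C7 rises to a double bond. The changed group is bonded directly to C6 on both sides, and C6 is an atom whose bonds change. In the cyanomethyl member a methylene carbon stands on C6 and carries the cyano group; in the trifluoromethyl member the carbon bearing the three fluorines stands on C6.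

Both reaction energies are defined alike: the difference between the separate, relaxed molecules of the two sides, with the left-hand side subtracted; a difference of 1.0 kcal/mol or less is too close to call; above that, the lower reaction energy is the more negative or less positive one; reactants and products keep the structures optimised at B3LYP-D3(BJ)/def2-SVP, at whichever level their energy is computed; neither the kind of energy nor the medium changes: each number is an electronic reaction energy in the gas phase.

At B3LYP-D3(BJ)/def2-SVP the reaction energy of the trifluoromethyl member is -29.9 kcal/mol and that of the cyanomethyl member -28.3 kcal/mol: the trifluoromethyl member is lower in reaction energy by 1.6 kcal/mol.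

The trifluoromethyl member's reaction energy at ωB97M-V/def2-TZVP amounts to -29.1 kcal/mol, the cyanomethyl member's to -27.8 kcal/mol; the two differ by 1.3 kcal/mol, with the trifluoromethyl member the lower.

The difference, the cyanomethyl member's reaction energy less the trifluoromethyl member's, is itself a reaction energy: that of a formal exchange, the cyanomethyl member's reaction run forwards and the trifluoromethyl member's run backwards.

The step from B3LYP-D3(BJ)/def2-SVP to ωB97M-V/def2-TZVP changes the reaction energy of the trifluoromethyl member by +0.8 kcal/mol and that of the cyanomethyl member by +0.5 kcal/mol: the difference goes from +1.6 kcal/mol to +1.3 kcal/mol, a change of 0.3 kcal/mol.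

Within the class (824 counted pairs from 468 reactions), signs aside, the median is 1.3 kcal/mol for a reaction energy's shift and 0.6 kcal/mol for a difference's change, and 1.4 kcal/mol bounds the change in eight pairs out of ten; 551 pairs can be ranked at B3LYP-D3(BJ)/def2-SVP, and at ωB97M-V/def2-TZVP the ranking is unchanged in 472, reversed in 1 and lost, as too close, in 78; that count includes this pair.

If a further pair from the class is to be judged, take the difference at ωB97M-V/def2-TZVP to be its value at B3LYP-D3(BJ)/def2-SVP: within 1.4 kcal/mol of that value eight times out of ten; the lower member stays the lower in 472 of 551 pairs that can be ranked; the 0.6 kcal/mol of a difference compares with 1.3 kcal/mol for a reaction energy on its own: at least double; agreement between the two settings is counted; the accuracy of either level is a separate matter.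

This pair: a change of 0.3 kcal/mol in the difference, within the 1.4 kcal/mol that covers eight pairs in ten; the ranking is the same both times: the trifluoromethyl member lies lower at B3LYP-D3(BJ)/def2-SVP and at ωB97M-V/def2-TZVP.

How often such an estimate holds was counted on some computed cases of the class; for further cases it may hold less often.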